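Question: how high is the barrier for the addition of `[N-:3]=[N+:7]=[O:2]` to `C[C:5](C)=[CH:1]C=O`, and from where is it counted?

As drawn, C5 of the alkene carries two methyl groups, and C1 carries one hydrogen and the aldehyde group. In the three-atom partner, the central N7 lies between the terminal atoms N3 and O2. The O2-C5 bond forms and the N3-C1 bond forms, so a five-membered ring closes in the product `C[C:5]1(C)[O:2][N:7]=[N:3][C@H:1]1C=O`, and C5-C1 and N7-O2 each drop to a single bond.

From the structures alone, the forecaster reasoned that the three-atom partner is a reluctant one that gives up stabilisation of its own on entering the ring. It expected the methyl groups on C5 and the aldehyde on C1 to help by taking up opposite developing charges. It also expected a cost from the lost conjugation of alkene and carbonyl group. The barrier should therefore stay high, though eased by the substituents. For the reaction energy, the forecaster reasoned that two new single bonds replace two pi bonds, and it thought that the ring and the lost conjugation would take back part of the gain.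

A convention comes before any energy: unless something else is named, an energy here is an electronic energy at ωB97M-V/def2-TZVP on geometries from B3LYP-D3(BJ)/def2-SVP in the gas phase, and a barrier is counted from the separated molecules. For this saddle point the calculation gives a barrier in electronic energy above the separated molecules at ωB97M-V/def2-TZVP//B3LYP-D3(BJ)/def2-SVP in the gas phase that comes to 28.4 kcal/mol. On the height of the climb, the blind forecast of 26.0 kcal/mol for the barrier in electronic energy above the separated molecules at ωB97M-V/def2-TZVP//B3LYP-D3(BJ)/def2-SVP in the gas phase was 2.4 kcal/mol too low. Across the whole step the computed result is a reaction energy of -8.9 kcal/mol in electronic energy between the separate, relaxed molecules of the two sides at ωB97M-V/def2-TZVP//B3LYP-D3(BJ)/def2-SVP in the gas phase. The blind forecast of -14.0 kcal/mol for the reaction energy in electronic energy between the separate, relaxed molecules of the two sides at ωB97M-V/def2-TZVP//B3LYP-D3(BJ)/def2-SVP in the gas phase was 5.1 kcal/mol too low.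

Now the starting point of the count. The two partners form a complex on their way to the saddle point, and with that complex as zero one obtains a barrier in electronic energy above the complex of the two partners at ωB97M-V/def2-TZVP//B3LYP-D3(BJ)/def2-SVP in the gas phase that comes to 31.5 kcal/mol. At the level of the geometry itself, counted from the complex of the two partners the barrier in electronic energy at B3LYP-D3(BJ)/def2-SVP in the gas phase is 4.3 kcal/mol higher than counted from the separated molecules. The depth of the complex is no sharp number here: in a double-zeta basis close partners borrow each other's basis functions, and that lowers both the complex and the transition state by a few kcal/mol against the separated molecules.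

Next the level of theory, on unchanged geometries: the barrier in electronic energy above the separated molecules in the gas phase, always with the saddle point and the minima on both sides as optimised at B3LYP-D3(BJ)/def2-SVP, comes to 24.4 kcal/mol at B3LYP-D3(BJ)/def2-SVP, 22.3 kcal/mol at B3LYP-D3(BJ)/6-31G(d), 31.2 kcal/mol at M06-2X/def2-TZVP, 32.1 kcal/mol at ωB97X-D/def2-TZVP and 28.4 kcal/mol at ωB97M-V/def2-TZVP. Each shift is referred to the geometry's own level. For the other small basis, set against B3LYP-D3(BJ)/def2-SVP, B3LYP-D3(BJ)/6-31G(d)//B3LYP-D3(BJ)/def2-SVP lowers the barrier, counted from the separated molecules, by 2.1 kcal/mol, both in electronic energy in the gas phase. With the second functional, set against B3LYP-D3(BJ)/def2-SVP, M06-2X/def2-TZVP//B3LYP-D3(BJ)/def2-SVP raises the barrier, counted from the separated molecules, by 6.8 kcal/mol, both in electronic energy in the gas phase. Finally, set against B3LYP-D3(BJ)/def2-SVP, ωB97X-D/def2-TZVP//B3LYP-D3(BJ)/def2-SVP raises the barrier, counted from the separated molecules, by 7.7 kcal/mol, both in electronic energy in the gas phase.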